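Which bonds are made and broken in `CC(C)(C)[C:6](/[CH:1]=[N:9]/C)=[N+:7]=[N-:2]>>CC(C)(C)[c:6]1[cH:1][n:9](C)[n:2][n:7]1`, and how high is the barrier of this step?

As drawn, from left to right, this step is a ring closure of an alpha-diazoimine to a 1,2,3-triazole.

The bond to be made is N9-N2, and the drawing marks no bond to be broken. This new bond joins the imine nitrogen N9 to N2, the terminal nitrogen of the diazo unit. In the reactant, `C/[N:9]=[CH:1]/[C:6](=[N+:7]=[N-:2])C(C)(C)C`, C6 is the diazo carbon: it bears the tert-butyl group and C1, and it is double-bonded to N7. N7 carries the formal positive charge, and N2, at the end of the chain, carries the formal negative charge. C1 bears one hydrogen and is double-bonded to N9, which bears a methyl group. In the same step, N9-C1 and C6-N7 drop to single bonds and C1-C6 rises to a double bond. The formal charges on N7 and N2 are gone in the product, `C[n:9]1[cH:1][c:6](C(C)(C)C)[n:7][n:2]1`. What is new there is a five-membered ring of C6, C1, N9, N2 and N7, in which N2 is bound to both N7 and N9, and N9 bears the methyl group, C1 and N2.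

Barriers from the reactant at its lowest located minimum, in electronic energy, in the gas phase, on geometries optimised at B3LYP-D3(BJ)/def2-SVP. From B3LYP-D3(BJ)/def2-SVP to B3LYP-D3(BJ)/def2-TZVP this step's barrier goes from 10.1 kcal/mol to 10.3 kcal/mol: by +0.2 kcal/mol. Its class, 80 steps computed alike, has a median of +1.0 kcal/mol for that change, with eight of ten from +0.5 kcal/mol to +1.3 kcal/mol: this step lies under the lower end of that span. For a next step of this class computed alike: add the class's median to the barrier at B3LYP-D3(BJ)/def2-SVP and allow for 0.5 kcal/mol: in eight of ten or more of these steps the sum lay that near the barrier at B3LYP-D3(BJ)/def2-TZVP. Two distances for this step: 0.2 kcal/mol between its barriers at B3LYP-D3(BJ)/def2-SVP and at B3LYP-D3(BJ)/def2-TZVP as they stand, 0.8 kcal/mol once the median is added (11.1 kcal/mol): the latter is outside the allowance; on this step the median added makes the miss larger, not smaller. This step belongs to the 80 steps counted.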